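`[N-:1]=[N+:2]=[O:5].C1CC1[CH:3]=[CH2:8]>>C1CC1[C@@H:3]1[O:5][N:2]=[N:1][CH2:8]1`

`[N-:1]=[N+:2]=[O:5].CC(C)O[CH:3]=[CH2:8]>>CC(C)O[C@@H:3]1[O:5][N:2]=[N:1][CH2:8]1`

As drawn, from left to right, either reaction is a 1,3-dipolar cycloaddition of nitrous oxide to an alkene.

The single change between the two structures is the group on C3: a three-membered carbon ring, joined through one of its ring carbons, in the cyclopropyl member, and an oxygen carrying a carbon with two methyl groups in the isopropoxy member. Nitrous oxide is the same in both, a chain in which N2 is bonded to N1 and to O5, with a formal positive charge on N2 and a formal negative charge on N1. In each alkene, C3 is double-bonded to C8, a methylene end. In both reactions, two bonds form, O5-C3 and N1-C8, and O5-N2 and C3-C8 each drop to a single bond. The varied group therefore sits directly on a reacting atom. Each product is a five-membered ring running C3, O5, N2, N1, C8, with a double bond between the two nitrogens.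

Either member's barrier starts from the separated molecules; which barrier is the lower is said only for gaps over 1.0 kcal/mol; both kinds of energy rest on the geometries computed at B3LYP-D3(BJ)/def2-SVP, and the harmonic frequencies are computed there too; all barriers here come from one level, B3LYP-D3(BJ)/def2-SVP, in the gas phase; 298.15 K and 1 atm, ideal gas, are the conditions of the free energies; from two separated molecules a barrier in free energy also counts the free motion that is lost when the two move as one at the saddle point, which the electronic energy leaves out. In electronic energy, the cyclopropyl member has a barrier of 22.4 kcal/mol and the isopropoxy member one of 20.2 kcal/mol: the two lie 2.2 kcal/mol apart, and the isopropoxy member has the lower barrier. The cyclopropyl member comes to a barrier of 34.0 kcal/mol in free energy, the isopropoxy member to one of 31.0 kcal/mol, a gap of 3.0 kcal/mol with the isopropoxy member as the lower. Going from electronic energy to free energy, the barrier of the cyclopropyl member moves by +11.6 kcal/mol, that of the isopropoxy member by +10.8 kcal/mol; the isopropoxy member's barrier less the cyclopropyl member's makes a gap of -2.2 kcal/mol before the change and of -3.0 kcal/mol after, a move of 0.8 kcal/mol. Across 107 counted pairs of 124 reactions in this class, the median size of a barrier's move is 12.0 kcal/mol, that of a gap's move 0.3 kcal/mol; 0.7 kcal/mol or less holds for eight of ten gaps; the order that is called in electronic energy, in 56 pairs, stands in free energy in 50, is turned round in none and is too close to call in 6; this pair is among those counted. Where a further pair of the class comes in, the estimate of the gap in free energy is the gap in electronic energy, to within 0.7 kcal/mol in eight cases of ten; the barriers themselves move at least twice as far: 12.0 kcal/mol in the median against 0.3 kcal/mol; none of these numbers says how accurate the harmonic treatment is. For this pair the gap's move is 0.8 kcal/mol: beyond the 0.7 kcal/mol of eight in ten; the order of the two holds, with the isopropoxy member the lower in electronic energy as in free energy.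

How often such an estimate holds was counted on some computed cases of the class; for further cases it may hold less often.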